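A: Begin with the bonds. In `[H]/[N:9]=[C:8](/[CH:5]=[CH:7]\[C:6](C)=[O:2])[NH:4]C` two bonds have to be made: N4-C6 forms and C7-O2 forms. One has to go: N4-C8 breaks.

B: So the methylamino group leaves C8 and ends up on the carbonyl carbon C6, while O2 reaches across to C7. What does that leave?

A: A three-membered ring of C6, O2 and C7 in `C[C:6]1([NH:4]C)[O:2][CH:7]1[CH:5]=[C:8]=[NH:9]`. C6 carries its methyl group and N4. C6-O2 drops to a single bond, and C5-C7 drops to a single bond as well.

B: And the other end of the chain?

A: C8-C5 rises to a double bond. C8 keeps its double bond to N9 as drawn, so C5, C8 and N9 stand in a cumulated chain.

B: How are the reacting atoms arranged at the saddle point?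

A: They form a ring of six atoms there.

B: Fine. Then the questions. How high is the barrier of such a step, and how much does the number move when the geometries are kept and only the level changes? I need the convention before any number.

A: Here it is: the level is B3LYP-D3(BJ)/def2-SVP in the gas phase and the energies are given in electronic energy, unless something else is named; a barrier is counted from the minimum at the reactant end of the path.

B: And the other levels are single points on those optimised structures?

A: Yes, and with the saddle point and the minima on both sides kept as optimised at B3LYP-D3(BJ)/def2-SVP, the barrier in electronic energy above the minimum at the reactant end of the path in the gas phase comes to 61.0 kcal/mol at B3LYP/def2-SVP, 53.8 kcal/mol at M06-2X/def2-TZVP, 54.9 kcal/mol at ωB97M-V/def2-TZVP and 59.2 kcal/mol at B3LYP-D3(BJ)/def2-SVP.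

B: Now the two ends of the path. What is the reaction energy where the geometries were found?

A: The calculation gives a reaction energy of 46.6 kcal/mol in electronic energy between the minima at the two ends of the path at B3LYP-D3(BJ)/def2-SVP in the gas phase.

B: With the dispersion term taken out?

A: Then it gives a reaction energy of 46.8 kcal/mol in electronic energy between the minima at the two ends of the path at B3LYP/def2-SVP//B3LYP-D3(BJ)/def2-SVP in the gas phase.

B: And the two triple-zeta levels?

A: One yields a reaction energy of 37.8 kcal/mol in electronic energy between the minima at the two ends of the path at M06-2X/def2-TZVP//B3LYP-D3(BJ)/def2-SVP in the gas phase. The other yields a reaction energy of 40.5 kcal/mol in electronic energy between the minima at the two ends of the path at ωB97M-V/def2-TZVP//B3LYP-D3(BJ)/def2-SVP in the gas phase.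

B: Back to the barrier, as shifts against the geometry's own level. What does the dispersion term do?

A: By the calculation, at B3LYP-D3(BJ)/def2-SVP, in electronic energy, the D3(BJ) dispersion term lowers the barrier, counted from the minimum at the reactant end of the path, by 1.9 kcal/mol.

B: Next functional?

A: The calculation finds that going from B3LYP-D3(BJ)/def2-SVP to M06-2X/def2-TZVP//B3LYP-D3(BJ)/def2-SVP, in electronic energy in the gas phase, lowers the barrier, counted from the minimum at the reactant end of the path, by 5.4 kcal/mol.

B: And the remaining one?

A: The calculation finds that going from B3LYP-D3(BJ)/def2-SVP to ωB97M-V/def2-TZVP//B3LYP-D3(BJ)/def2-SVP, in electronic energy in the gas phase, lowers the barrier, counted from the minimum at the reactant end of the path, by 4.3 kcal/mol.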